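Six atoms make up the ring in which the bonds change at the saddle point of this reaction: `C[CH2:9][CH2:6][OH:4].N/[N:3]=[CH:7]\N>>[O:4]=[CH2:6].C[CH2:9][CH:7](N)[NH:3]N`. A class here gathers steps in which the same bonds change; in this step a carbon-carbon bond forms, a hydrogen-nitrogen bond forms, a carbon-carbon bond breaks, a hydrogen-oxygen bond breaks, a carbon-oxygen single bond becomes a double bond and a carbon-nitrogen double bond becomes a single bond; its fellow members are steps that start from two molecules, from a public data set, recomputed here. For the class it counts which bonds change and which of them share an atom, nothing else in the molecules; no member has more than 10 non-hydrogen atoms.

What are the two molecules? One is propanol, with its hydroxyl group at the end of a three-carbon chain. The oxygen O4 bears the hydrogen H4 and is bonded to the methylene carbon C6. C6 is joined to a further methylene carbon, C9, and C9 carries the methyl group at the end of the chain. The other molecule has a single carbon, C7, which bears a hydrogen and an amino group and is double-bonded to the nitrogen N3. N3 bears a further amino group and no hydrogen.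

Which atoms does each molecule bring to the ring at the saddle point? The alcohol brings four, the connected atoms C9, C6, O4 and H4. The other molecule brings two, C7 and N3.

Which bonds change? In the alcohol, C6-C9 breaks and O4-H4 breaks. Between the molecules, C9-C7 forms and H4-N3 forms. C6-O4 rises to a double bond, and C7-N3 drops to a single bond.

What comes out? Two molecules do: formaldehyde, with its new double bond between C6 and O4, and a saturated chain in which C7 now bears an ethyl group through C9 and N3 now bears the former H4.

Both barriers count from the separated molecules, at B3LYP-D3(BJ)/def2-SVP, with geometries and harmonic frequencies of that level, as ideal gases at 298.15 K and 1 atm each; in this class two molecules meet at the saddle point. Zero-point energy, thermal enthalpy and entropy all change on the way up; the first two changes, and minus the temperature times the third, make the electronic barrier a free energy of activation. For this step the calculation gives 56.3 kcal/mol in electronic energy and 67.0 kcal/mol in free energy: its correction is +10.7 kcal/mol. At the saddle point the two partners travel and tumble as one body; the free motion that is lost shows in the entropy term, +11.9 kcal/mol by itself. +11.1 kcal/mol is the median correction over 129 of the class's steps, and +9.9 kcal/mol to +12.4 kcal/mol holds four in five of them; the step told here lies inside that range. An estimate for a further step of the class: its electronic barrier and 11.1 kcal/mol on top, give or take 1.3 kcal/mol; at least four counted steps in five bear that out. The rule's answer for this step is 67.4 kcal/mol, the calculated barrier 67.0 kcal/mol; they part by 0.4 kcal/mol: inside the margin. With the geometries unchanged, a better level, ωB97M-V/def2-TZVP, gives this step an electronic barrier of 67.1 kcal/mol.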